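`Cl/[CH:4]=[CH:2]\[CH:9]=[CH:1]/[CH:3]=[CH2:6]`

What does exchanging the chlorine atom on C4 for an acetyl group do to the barrier of this ring closure, and what can be said about the transition states that go with it?

Both reactants are the same chain of six carbon atoms, and each carries one group on the terminal carbon C4: chlorine in the chloro member, `[CH2:6]=[CH:3]/[CH:1]=[CH:9]\[CH:2]=[CH:4]/Cl`, and acetyl in the acetyl member, `[CH2:6]=[CH:3]/[CH:1]=[CH:9]\[CH:2]=[CH:4]/C(C)=O`. The other chain end, C6, is an unsubstituted methylene end. The varied group stands directly on an atom that gains a bond. The reactions are `Cl/[CH:4]=[CH:2]\[CH:9]=[CH:1]/[CH:3]=[CH2:6]>>Cl[C@@H:4]1[CH2:6][CH:3]=[CH:1][CH:9]=[CH:2]1` for the chloro member and `CC(=O)/[CH:4]=[CH:2]\[CH:9]=[CH:1]/[CH:3]=[CH2:6]>>CC(=O)[C@H:4]1[CH2:6][CH:3]=[CH:1][CH:9]=[CH:2]1` for the acetyl member. C6-C4 forms. C3-C1 rises to a double bond, and so does C9-C2. C6-C3, C1-C9 and C2-C4 each drop to a single bond. The drawn product holds a six-membered ring.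

From the structures one would expect the two groups to act differently on C4. The forecaster reasoned that the acetyl group would extend the conjugation of the open chain and lower the energy of the reactant. The forecaster expected much of that conjugation to be lost at the transition state, with C4 pyramidalising. The forecaster assumed that chlorine would interact only weakly with the chain and would have correspondingly less to give up. The forecaster concluded that the chloro member would have the lower barrier and that a gap of a certain size would separate the two.

Barriers are counted from the reactant at its lowest located minimum; unless something else is named they are given in electronic energy, in the gas phase, at ωB97M-V/def2-TZVP//B3LYP-D3(BJ)/def2-SVP. The blind forecast that the chloro member would have the lower barrier does not hold: the barrier in electronic energy above the reactant at its lowest located minimum at ωB97M-V/def2-TZVP//B3LYP-D3(BJ)/def2-SVP in the gas phase for the acetyl member, 30.1 kcal/mol, is lower than that for the chloro member, 36.7 kcal/mol. In the calculation, the barrier in electronic energy above the reactant at its lowest located minimum at ωB97M-V/def2-TZVP//B3LYP-D3(BJ)/def2-SVP in the gas phase of the chloro member lies 6.6 kcal/mol above that of the acetyl member. On the size of that gap, the blind forecast of 2.0 kcal/mol for the gap by which the chloro member would lie below the other, both barriers taken in electronic energy above the reactant at its lowest located minimum at ωB97M-V/def2-TZVP//B3LYP-D3(BJ)/def2-SVP in the gas phase, came out 8.6 kcal/mol too large.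

Now each transition state. The group stands on C4. The bond to ask about next is C6-C4, the one bond that forms. The optimised structures have C6-C4 measuring 2.34 Å at the transition state of the acetyl member, against C6-C4 measuring 2.31 Å at the transition state of the chloro member.

The two ends of that bond come next. Bond orders are Wiberg bond orders in the IAO basis and charges are IAO charges, at B3LYP-D3(BJ)/def2-SVP. At the carbon bearing the group, the charge on C4 at the transition state of the acetyl member, -0.18 e, is more negative than that at the transition state of the chloro member, -0.14 e. At the other chain end, the charge on C6 at the transition state of the acetyl member, -0.25 e, is more positive than that at the transition state of the chloro member, -0.28 e.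

How far along the path do the two saddle points stand? The transition state is early in both members.

Where does the step end? The reaction energy in electronic energy between the separate, relaxed molecules of the two sides at ωB97M-V/def2-TZVP//B3LYP-D3(BJ)/def2-SVP in the gas phase for the chloro member, -20.5 kcal/mol, is lower than that for the acetyl member, -18.4 kcal/mol.

The two barriers appear once more side by side: the barrier in electronic energy above the reactant at its lowest located minimum at B3LYP-D3(BJ)/def2-SVP in the gas phase for the acetyl member, 29.9 kcal/mol, is lower than that for the chloro member, 34.8 kcal/mol.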